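Notes to self on `[CH4:3].C=[C:9]=[N:1]C=O>>C=[C:9]([NH:1]C=O)[CH3:3]`. Read the drawing before anything else. The one reactant is methane, `[CH4:3]`, and C3 carries nothing but hydrogens. The other reactant, `C=[C:9]=[N:1]C=O`, is a cumulene. C9 sits in the middle of it, double-bonded to a terminal methylene carbon on one side and to N1 on the other. N1 carries a formyl group. In the product `C=[C:9]([NH:1]C=O)[CH3:3]` the methyl group sits on C9 and the former H3 sits on N1. Bond list: C3-C9 forms, N1-H3 forms, C3-H3 breaks. N1-C9 drops to a single bond. The four reacting atoms C3, H3, N1 and C9 make a ring of four at the transition state.

What would one expect from the structures alone? The forecaster reasoned that the formyl group pulls density out of the lone pair on nitrogen, so that the nitrogen should be a poorer acceptor for the hydrogen. It reasoned that methane would bring a strong, unpolarised bond and no substituent to take up charge on carbon or on the hydrogen. The forecaster thought that a hydrogen bridging two heavy atoms at an acute angle should be costly as well. The barrier was therefore expected to be very high. For the geometry, the forecaster pictured the hydrogen transfer as the more developed event. The breaking bond to hydrogen should then be clearly stretched, and the new carbon-carbon bond was expected to be long.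

Bond orders (Wiberg, IAO basis) and IAO charges are ours, at B3LYP-D3(BJ)/def2-SVP on the geometries of the RGD1 data set. The saddle point and the energies are that set's own: electronic energies at B3LYP-D3/TZVP in the gas phase, each side as the set optimised it, each molecule on its own. The set assigned the saddle point to this reaction with a trained classifier, and it reports no path followed from it at a DFT level.

How long are the three bonds? The optimised saddle point has C3-C9 at 1.83 Å and N1-H3 at 1.49 Å and C3-H3 at 1.25 Å at the transition state. On the new carbon-carbon contact: the forecast of 2.20 Å for C3-C9 is 0.37 Å longer than the calculated value. The forecast of 1.40 Å for C3-H3 is 0.15 Å longer than the calculated value and counts as a hit.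

How far has each bond come? In bond-order terms, C3-C9 has made 57% of its change in bond order, and C3-H3 has made 61% of its change in bond order. Comparing those two: the blind forecast that C3-H3 would be further along than C3-C9 at the transition state does not hold: C3-H3 and C3-C9 are about equally far along at the transition state. The bond to nitrogen is the odd one of the set: N1-H3 has made 21% of its change in bond order at the transition state, and the bond order of N1-H3 at the transition state, 0.19, is smaller than that of C3-C9, 0.58. The fourth bond of the ring shows a bond order of 1.23 for N1-C9 at the transition state. Averaging over the set, the three forming and breaking bonds have made 46% of their change in bond order on average, and the saddle point is central.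

How high is it? The calculation finds a barrier above the separate reactants that comes to 69.6 kcal/mol. As for the height, the blind forecast of 65.0 kcal/mol for the barrier lies 4.6 kcal/mol under the calculated value. Setting the two sides against each other yields a reaction energy that comes to -33.9 kcal/mol. For the back reaction that leaves a 103.5 kcal/mol reverse barrier above the product.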